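`FC(F)[C:9]#[N+:8][S-:5].CCS(=O)(=O)[C:7]#[N:1]`

Two bonds to make, C9-N1 and S5-C7, and none to break outright, in `FC(F)[C:9]#[N+:8][S-:5].CCS(=O)(=O)[C:7]#[N:1]>>CCS(=O)(=O)[c:7]1[s:5][n:8][c:9](C(F)F)[n:1]1`. The step drawn here, read from left to right, is a 1,3-dipolar cycloaddition of a nitrile sulfide to a nitrile. The nitrile sulfide is the left-hand molecule: C9 carries a difluoromethyl group and a triple bond to N8, N8 has the formal plus charge, and S5, bonded to N8, has the formal minus charge. The nitrile on the right has C7 triple-bonded to N1, and C7 also carries an ethylsulfonyl group through its sulfur, which bears two doubly bonded oxygens and an ethyl chain. The product is a neutral five-membered ring holding one sulfur, two nitrogens and two carbons, a thiadiazole. In that ring, S5 is bonded to N8 and C7, and N1 stands between C7 and C9. The difluoromethyl group is on C9 and the ethylsulfonyl group on C7. In a Kekulé drawing of the ring, C9-N8 and N1-C7 are double bonds, where each was a triple bond on the left. The formal charges on S5 and N8 are gone. Electronic energies in the gas phase are used throughout; the geometries come from B3LYP-D3(BJ)/def2-SVP and stay the same at both levels; a reaction energy is the difference between the separate, relaxed molecules of the two sides. The reaction energy of this step is -66.5 kcal/mol at B3LYP-D3(BJ)/def2-SVP, -63.4 kcal/mol at B3LYP-D3(BJ)/def2-TZVP: a shift of +3.1 kcal/mol. For this class (61 counted steps), shifts run from +2.6 kcal/mol to +4.0 kcal/mol in eight cases of ten, with a median of +3.3 kcal/mol; this step, one of those counted, lies inside that span. On a further step of the class, add 3.3 kcal/mol to its reaction energy at B3LYP-D3(BJ)/def2-SVP to estimate the one at B3LYP-D3(BJ)/def2-TZVP, allowing 0.7 kcal/mol (how far that span reaches from its median); that margin is on the change of level alone. For this step the rule yields -66.5 kcal/mol plus 3.3 kcal/mol, that is -63.2 kcal/mol, where B3LYP-D3(BJ)/def2-TZVP gives -63.4 kcal/mol; the difference, 0.2 kcal/mol, is inside the margin.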